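`C[CH2:5][OH:3].COC[C:7](C(F)F)=[O:9]>>C[CH:5]=[O:3].COC[C@@H:7](C(F)F)[OH:9]`

`C[CH2:5][OH:3].COC[C:7](COC)=[O:9]>>C[CH:5]=[O:3].COC[CH:7](COC)[OH:9]`

As drawn, from left to right, either reaction is an uncatalysed transfer of two hydrogens from an alcohol to a carbonyl group.

What stays the same in the difluoromethyl member and the methoxymethyl member is the alcohol, ethanol, and the job it does. It hands over two hydrogens: H5 from C5, the carbon bearing the oxygen, and H3 from the oxygen O3. The other partner in each case is a ketone with its carbonyl carbon at C7 and its carbonyl oxygen at O9, and both ketones have a methoxymethyl group on one side of C7. The bond changes are the same in the two reactions. H5-C5 and O3-H3 break, while H5-C7 and H3-O9 form. C5-O3 rises to a double bond, and C7-O9 drops to a single bond. The one thing changed is the other group on C7. In the difluoromethyl member it is a difluoromethyl group, a carbon with two fluorines and one hydrogen; in the methoxymethyl member it is a second methoxymethyl group. Either way, the changed group sits directly on C7, an atom that gains a bond in the reaction. Ethanol ends up as acetaldehyde in both. Each ketone ends up as a secondary alcohol, with the former H5 on C7 and the former H3 on O9. The difluoromethyl product is drawn with a defined configuration at C7; the methoxymethyl product has two identical groups there and has none to draw.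

For either member a barrier is the height above the separated molecules; the geometries come from B3LYP-D3(BJ)/def2-SVP for both levels; no lower barrier is named where the two lie within 1.0 kcal/mol; every barrier below is an electronic energy in the gas phase.

The difluoromethyl member comes to a barrier of 20.7 kcal/mol at B3LYP/def2-SVP, the methoxymethyl member to one of 23.1 kcal/mol; between the two lies a gap of 2.4 kcal/mol, the difluoromethyl member being the lower.

At B3LYP-D3(BJ)/def2-SVP one finds a barrier of 15.4 kcal/mol for the difluoromethyl member and of 17.5 kcal/mol for the methoxymethyl member; the gap is 2.1 kcal/mol, and the lower barrier is the difluoromethyl member's.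

Between B3LYP/def2-SVP and B3LYP-D3(BJ)/def2-SVP the two barriers move by -5.3 kcal/mol (the difluoromethyl member) and -5.6 kcal/mol (the methoxymethyl member); taken as the methoxymethyl member's barrier less the difluoromethyl member's, the gap is +2.4 kcal/mol at B3LYP/def2-SVP and +2.1 kcal/mol at B3LYP-D3(BJ)/def2-SVP, a move of 0.3 kcal/mol.

For the 251 pairs counted in this class, which 227 reactions make up, by size, the median move is 5.2 kcal/mol for a barrier and 0.6 kcal/mol for a gap, and eight gaps of ten move by 1.2 kcal/mol or less; of the 145 pairs whose gap is called at B3LYP/def2-SVP, the order at B3LYP-D3(BJ)/def2-SVP is the same in 110, the reverse in none and too close to call in 35; the count takes in this pair too.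

Turning to a further pair of the class, the gap at B3LYP/def2-SVP carries over to B3LYP-D3(BJ)/def2-SVP as it is, within 1.2 kcal/mol in eight cases of ten; the barriers themselves move at least twice as far: 5.2 kcal/mol in the median against 0.6 kcal/mol; how true either level is lies outside these numbers.

This pair's own move of the gap, 0.3 kcal/mol, lies within the 1.2 kcal/mol that covers eight cases of ten; the pair's order holds: the difluoromethyl member has the lower barrier at B3LYP/def2-SVP and at B3LYP-D3(BJ)/def2-SVP.

How often such an estimate holds was counted on some computed cases of the class; for further cases it may hold less often.

Outside that comparison, on the same geometries, the more reliable ωB97M-V/def2-TZVP gives barriers of 25.1 kcal/mol for the difluoromethyl member and 26.9 kcal/mol for the methoxymethyl member.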